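`COC(OC)[C:4](/[CH:3]=[CH:5]\[CH:1]=[CH2:7])=[C:8]=O`

A dimethoxymethyl group sits on C4, directly beside the ketene carbon C8, and the chain that leaves C4 ends in the methylene carbon C7: `COC(OC)[C:4](/[CH:3]=[CH:5]\[CH:1]=[CH2:7])=[C:8]=O>>COC(OC)[C:4]1=[CH:3][CH:5]=[CH:1][CH2:7][C:8]1=O`. As drawn, from left to right, this step is a six-electron ring closure of a dienylketene to a cyclohexa-2,4-dienone. In the reactant, C4 bears no hydrogen: its three neighbours are the carbon of the dimethoxymethyl group, C3 and C8, and its link to C8 is a double bond. C8 also bears no hydrogen and has two neighbours, C4 and one oxygen, with a double bond to each. The carbon of the dimethoxymethyl group carries two methoxy groups and one hydrogen. From C4 the chain runs through C3 and C5 to C1 and C7: C3 and C5 are joined by a double bond, C5 and C1 by a single bond, and C1 and C7 by a double bond. C3, C5 and C1 bear one hydrogen each, and C7 bears two. The drawn stereochemistry places C4 and C1 cis across the double bond between C3 and C5.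

One bond forms and none breaks: C8-C7 forms, joining the ketene carbon to the methylene end. Five other bonds change order. C4-C3 rises to a double bond, and C5-C1 rises to a double bond. C8-C4 drops to a single bond, C3-C5 drops to a single bond, and C1-C7 drops to a single bond. The double bond from C8 to its oxygen stands on both sides of the arrow, the dimethoxymethyl group stands unchanged, and every hydrogen stays on its carbon. The product holds a new six-membered carbocycle. In it, C8 is a ketone carbon bonded to C4 and C7, C7 is a methylene carbon bonded to C1 and C8, and C4 carries the dimethoxymethyl group on a ring double bond.

Counted from the reactant at its lowest located minimum; in this class one molecule passes through the saddle point; all at B3LYP-D3(BJ)/def2-SVP, geometries and harmonic frequencies too, as an ideal gas at 298.15 K and 1 atm. From electronic to Gibbs free energy a barrier adds three changes: zero-point energy, thermal enthalpy, and entropy times minus the temperature. This reaction's barrier: 9.2 kcal/mol in electronic energy, 10.3 kcal/mol in free energy; the correction is +1.1 kcal/mol. One molecule keeps its translation and nearly all its rotation: the entropy term alone comes to +2.1 kcal/mol. Over 66 counted reactions of the class: a median of +1.3 kcal/mol, +0.7 kcal/mol to +2.1 kcal/mol for four in five; here it lies inside that range. For a further reaction of the class: its electronic barrier plus 1.3 kcal/mol, margin 0.8 kcal/mol: enough in at least four of five counted reactions. For this reaction the sum is 10.5 kcal/mol, the computed barrier 10.3 kcal/mol: a gap of 0.2 kcal/mol, inside the margin.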